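On the pyrone `O=c1o[cH:2][cH:5][cH:7][c:6]1Cl`, chlorine sits on C6, and C6 is also bonded to the ring carbonyl carbon, which carries the exocyclic oxygen. At the other end of the four-carbon stretch of the ring, C2 bears a hydrogen and is bonded to the ring oxygen. C5 and C7, which lie between these two ends, each bear one hydrogen. The alkyne `CC(C)(C)[C:3]#[CH:9]` is terminal: C3 bears a tert-butyl group and C9 bears a hydrogen. The reaction as drawn is `O=c1o[cH:2][cH:5][cH:7][c:6]1Cl.CC(C)(C)[C:3]#[CH:9]>>CC(C)(C)[C:3]1=[CH:9][C@@H:2]2OC(=O)[C@@:6]1(Cl)[CH:7]=[CH:5]2`. The step drawn here, read from left to right, is a Diels-Alder reaction of a 2-pyrone with an alkyne.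

Two bonds form between the two molecules. C6-C3 joins the chlorine-bearing carbon of the pyrone to the tert-butyl-bearing carbon of the alkyne, and C2-C9 joins the carbon bonded to the ring oxygen to the terminal alkyne carbon. Within the pyrone ring, C6-C7 drops to a single bond, C5-C2 drops to a single bond, and C7-C5 rises to a double bond. The triple bond C3-C9 of the alkyne is a double bond in the product. No bond breaks in the step as drawn, and the ester group stays in place. The product `CC(C)(C)[C:3]1=[CH:9][C@@H:2]2OC(=O)[C@@:6]1(Cl)[CH:7]=[CH:5]2` holds a new six-membered carbocycle made up of C2, C9, C3, C6, C7 and C5, bridged between C2 and C6 by the ester group. C6 now bears chlorine, C3, C7 and the carbonyl carbon, while C2 bears hydrogen, C9, C5 and the ring oxygen.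

Counted from the separated molecules: electronic energies, gas phase, geometries from B3LYP-D3(BJ)/def2-SVP throughout. -0.4 kcal/mol: by so much this step's barrier moves from M06-2X/def2-TZVP, 24.8 kcal/mol, to ωB97M-V/def2-TZVP, 24.4 kcal/mol. Its class, 77 steps computed alike, has a median of -0.6 kcal/mol for that change, with eight of ten from -0.9 kcal/mol to +0.1 kcal/mol: this step lies inside that span. In eight of ten or more of these steps the class's median, added to the barrier at M06-2X/def2-TZVP, gave the barrier at ωB97M-V/def2-TZVP to within 0.7 kcal/mol: on a next step of the class computed alike allow for that much. For this step too the sum came within the allowance: 24.2 kcal/mol, 0.2 kcal/mol from its barrier at ωB97M-V/def2-TZVP; with nothing added the two barriers lie 0.4 kcal/mol apart; this step is itself among the 77 steps counted.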